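`CC(C)/[CH:1]=[S+:7]/[O-:4].c1coc([CH:8]=[CH2:3])n1>>CC(C)[C@@H:1]1[S:7][O:4][CH2:3][C@H:8]1c1ncco1`

`CC(C)/[CH:1]=[S+:7]/[O-:4].O=C[CH:8]=[CH2:3]>>CC(C)[C@H:1]1[S:7][O:4][CH2:3][C@@H:8]1C=O`

The two reactions drawn here belong to one class: read from left to right, each is a 1,3-dipolar cycloaddition of a sulfine (a thiocarbonyl oxide) to an alkene.

The oxazol-2-yl member and the formyl member share one partner, the sulfine `CC(C)/[CH:1]=[S+:7]/[O-:4]`. Its carbon C1 carries an isopropyl group and one hydrogen and is double-bonded to S7. S7 bears a formal positive charge and is bonded to O4, which bears a formal negative charge. The alkene partners also share their reacting atoms: C3 is a terminal methylene carbon, double-bonded to C8, and C8 carries one hydrogen and the group that varies. In each reaction two bonds form, C1-C8 and O4-C3. C1-S7 drops to a single bond, and C8-C3 drops to a single bond. The varied group stands directly on C8, an atom that gains a bond. In the oxazol-2-yl member it is a five-membered oxazole ring, joined to C8 through the ring carbon between its nitrogen and its oxygen. In the formyl member it is a formyl group, joined to C8 through its carbon. Each product is a saturated five-membered ring of C1, S7, O4, C3 and C8, with the isopropyl group on C1 and the varied group on C8.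

Either member's barrier starts from the separated molecules; which barrier is the lower is said only for gaps over 1.0 kcal/mol; the kind of energy and the medium stay the same throughout: electronic energy, in the gas phase; no structure is optimised anew for either level: the geometries are those of B3LYP-D3(BJ)/def2-SVP. Each member's transition state is the exo one; the endo paths are not compared here.

At B3LYP-D3(BJ)/def2-SVP one finds a barrier of 6.8 kcal/mol for the oxazol-2-yl member and of 4.2 kcal/mol for the formyl member: the formyl member has the lower one, by 2.6 kcal/mol.

At B3LYP-D3(BJ)/def2-TZVP the barrier is 16.6 kcal/mol for the oxazol-2-yl member and 13.7 kcal/mol for the formyl member; between the two lies a gap of 2.9 kcal/mol, the formyl member being the lower.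

From B3LYP-D3(BJ)/def2-SVP to B3LYP-D3(BJ)/def2-TZVP the oxazol-2-yl member's barrier moves by +9.8 kcal/mol and the formyl member's by +9.5 kcal/mol; the formyl member's barrier less the oxazol-2-yl member's makes a gap of -2.6 kcal/mol before the change and of -2.9 kcal/mol after, a move of 0.3 kcal/mol.

For the 436 pairs counted in this class, which 356 reactions make up, a barrier's move has a median size of 9.1 kcal/mol, a gap's move one of 0.9 kcal/mol, and eight of ten gaps move by no more than 1.5 kcal/mol; the order that is called at B3LYP-D3(BJ)/def2-SVP, in 297 pairs, stands at B3LYP-D3(BJ)/def2-TZVP in 243, is turned round in none and is too close to call in 54; this pair is one of those counted.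

Where a further pair of the class comes in, the gap at B3LYP-D3(BJ)/def2-SVP carries over to B3LYP-D3(BJ)/def2-TZVP as it is, within 1.5 kcal/mol in eight cases of ten; against a gap's 0.9 kcal/mol, a barrier's own median move is 9.1 kcal/mol: twice as much or more; none of these numbers says how accurate either level is.

With 0.3 kcal/mol, the move of this pair's gap lies within the 1.5 kcal/mol that eight of ten keep; the pair's order holds: the formyl member has the lower barrier at B3LYP-D3(BJ)/def2-SVP and at B3LYP-D3(BJ)/def2-TZVP.

How often such an estimate holds was counted on some computed cases of the class; for further cases it may hold less often.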